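A: On seeing the structures, the forecaster thought of a carbon group handed from one carbon to another. The reactant is `C=C=C(C)C(N)(N)CN` and the product is `C=C(CN)C(C)=C(N)N`.

B: Give me the labels, so that we speak of the same atoms.

A: With labels the step is `C=[C:5]=[C:9](C)[C:1](N)(N)[CH2:4]N>>C=[C:5]([C:9](C)=[C:1](N)N)[CH2:4]N`. C4 is the methylene carbon that bears an amino group. C1 bears two amino groups. C5 is the central carbon of the allene and C9 is the allene carbon that carries the methyl group.

B: So C4-C1 breaks and C4-C5 forms. And the two others?

A: C9-C5 drops to a single bond. C1-C9 rises to a double bond. The four reacting atoms make a ring of four at the saddle point.

B: What did the forecaster make of the two sides?

A: The forecaster reasoned that the product gains a conjugated diene and gives up the cumulated double bonds. It reasoned that both nitrogen lone pairs on C1 would join that diene. The forecaster concluded that the product should lie well below the reactant, and it inferred that the transition state should be early.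

B: And the height of the barrier?

A: The forecaster argued that a shift through four centres should be costly because bonding at the saddle point would be poor. It thought that the amino groups on C1 would steady positive or radical character there as C4-C1 lengthens. The amino group on C4 was expected to steady the migrating carbon. The forecaster judged that C5 should take up a new bond readily. The barrier was therefore expected to come out below that of a plain hydrocarbon shift.

B: And the geometry that went with that?

A: The forecaster pictured C4-C1 as stretched only moderately, and it pictured C4-C5 as still long.

B: Then the geometry from the calculation, before any energy.

A: The saddle point shows C4-C1 at 2.45 Å and C4-C5 at 2.39 Å at the transition state.

B: How far has each bond changed there? Say what the bond orders are.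

A: For what comes next, the bond orders are of Wiberg's kind, in the IAO basis and the charges are IAO charges, at B3LYP-D3(BJ)/def2-SVP on the data set's geometries. The calculation gives C4-C1 with a bond order of 0.25 at the transition state and C4-C5 with a bond order of 0.35. On the share of each: C4-C1 has made 74% of its change in bond order, and C4-C5 has made 35% of its change in bond order. For the pair, the two forming and breaking bonds have made 54% of their change in bond order on average.

B: And the two bonds that only change their order?

A: The calculation gives C9-C5 with a bond order of 1.62 and C1-C9 with a bond order of 1.15.

B: The forecaster spoke of charge at C1. What sits on the atoms?

A: The calculation gives a charge of 0.26 e on C1 and a charge of -0.25 e on C4.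

B: Now the energies. State the convention.

A: Here energies are given in electronic energy at B3LYP-D3/TZVP in the gas phase, unless something else is named, and a barrier is counted from the reactant as the data set optimised it on its own. The energies are the RGD1 data set's own, at B3LYP-D3/TZVP; the set assigned the saddle point to this reaction with a trained classifier and reports no path followed from it at a DFT level; bond orders and charges are ours, at B3LYP-D3(BJ)/def2-SVP on the data set's geometries. The data set lists this step in the opposite direction: the side told here as the reactant is the one that it lists as the product, and the barrier told here is counted from the data set's own energies of the saddle point and of that side.

B: How high is the barrier?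

A: The calculation gives a barrier in electronic energy at B3LYP-D3/TZVP in the gas phase (above the reactant as the data set optimised it on its own) that comes to 65.5 kcal/mol.

B: And between the two sides?

A: The calculation gives a -21.3 kcal/mol reaction energy in electronic energy at B3LYP-D3/TZVP in the gas phase (between the molecules of the two sides, each as the data set optimised it on its own). For the way back it gives an 86.8 kcal/mol reverse barrier in electronic energy at B3LYP-D3/TZVP in the gas phase (above the product as the data set optimised it on its own).

B: Then item by item. The barrier.

A: On the barrier: the blind forecast of 33.0 kcal/mol for the barrier in electronic energy at B3LYP-D3/TZVP in the gas phase (above the reactant as the data set optimised it on its own) came out 32.5 kcal/mol too low.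

B: The place of the transition state.

A: On its position: the blind forecast that the transition state would be early does not hold: the transition state is central.

B: The breaking bond.

A: On C4-C1: the blind forecast of 2.15 Å for C4-C1 at the transition state came out 0.30 Å too short.

B: And the forming bond.

A: On C4-C5: the forecast of 2.45 Å for C4-C5 came out 0.06 Å too long, which counts as a hit.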